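The bonds to be made and broken are read from the labels on the two sides of `o1[cH:8][cH:7][cH:4][cH:3]1.CC(C)/[CH:5]=[CH:6]/[N+](=O)[O-]>>CC(C)[C@H:5]1[C@@H:8]2O[C@@H:3]([CH:4]=[CH:7]2)[C@@H:6]1[N+](=O)[O-]`. The step drawn here, read from left to right, is a Diels-Alder reaction. Two molecules stand on the left. One is furan, a five-membered ring of one oxygen atom and the four carbon atoms C8, C7, C4 and C3, in that sequence round the ring; C8 and C3 are each bonded to the oxygen atom, and all four carbons carry one hydrogen. The other is an open-chain alkene with the double bond C5-C6, drawn trans: C5 bears an isopropyl group and one hydrogen, and C6 bears a nitro group and one hydrogen. The nitro group is drawn with a positive formal charge on nitrogen and a negative formal charge on one oxygen, and the molecule as a whole is neutral. Two bonds form, C8-C5 and C3-C6, so the ring carbons bonded to oxygen take up the two alkene carbons: C8 joins the isopropyl-bearing C5, and C3 joins the nitro-bearing C6. No bond breaks. In the Kekulé drawing of furan, C8-C7 and C4-C3 are double and C7-C4 is single. C8-C7 drops to a single bond, and C4-C3 drops to a single bond. C7-C4 rises to a double bond. C5-C6 drops to a single bond. The product holds a new six-membered carbon ring, C8, C7, C4, C3, C6, C5, bridged between C8 and C3 by the oxygen atom; C5 and C6 are neighbouring ring carbons that now bear the isopropyl and nitro groups, and C3, C5, C6 and C8 are drawn as stereocentres. Counted from the separated molecules: electronic energies, gas phase, geometries from B3LYP-D3(BJ)/def2-SVP throughout. +3.9 kcal/mol: by so much this step's barrier moves from B3LYP-D3(BJ)/def2-SVP, 16.3 kcal/mol, to B3LYP-D3(BJ)/def2-TZVP, 20.2 kcal/mol. Its class, 3,831 steps computed alike, has a median of +4.1 kcal/mol for that change, with eight of ten from +3.3 kcal/mol to +5.1 kcal/mol: this step lies inside that span. The barrier at B3LYP-D3(BJ)/def2-SVP with the class's median added came within 1.0 kcal/mol of the barrier at B3LYP-D3(BJ)/def2-TZVP in eight of ten or more of these steps: allow for as much on a next step of the class. Tried on this step: 20.4 kcal/mol expected, 20.2 kcal/mol found at B3LYP-D3(BJ)/def2-TZVP: off by 0.2 kcal/mol, inside the allowance.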